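`CC(C)[C:8](=[CH2:3])[N-:7][N+:9]#[C:1]c1ccccc1>>CC(C)[C:8]1=[N:7][N:9]=[C:1](c2ccccc2)[CH2:3]1`

`c1ccc([C:1]#[N+:9][N-:7][C:8](c2cccnc2)=[CH2:3])cc1>>c1ccc([C:1]2=[N:9][N:7]=[C:8](c3cccnc3)[CH2:3]2)cc1`

The two reactions drawn here belong to one class: read from left to right, each is a 1,5-electrocyclisation of an N-vinyl nitrile imine.

The isopropyl member and the 3-pyridyl member share one reacting chain of five atoms, C1, N9, N7, C8 and C3, with a phenyl group on C1. C1 is joined by a triple bond to N9, which carries a formal positive charge. N9 is bonded to N7, which carries a formal negative charge. N7 is bonded to C8, and C8 is joined by a double bond to C3, the methylene end of the chain. The two ends of the chain meet: C1-C3 forms, the one new bond in each reaction, and no bond breaks as drawn. In the same step C8-C3 drops to a single bond, N7-C8 rises to a double bond, and C1-N9, drawn triple in the reactant, is drawn double in the product. The formal charges are gone from the drawn product.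

The one group that is changed stands on C8, outside the chain. In the isopropyl member it is an isopropyl group, bonded through its central carbon; in the 3-pyridyl member it is a six-membered ring holding one nitrogen, bonded through a ring carbon. C8 itself takes no part in the new bond, but it is bonded directly to C3, one end of that bond. Each product is a neutral five-membered ring with its two nitrogens adjacent and with C3 as a methylene group between C1 and C8.

The geometries come from the gas phase for both media; the numbers compared are electronic energies at B3LYP-D3(BJ)/def2-SVP; a gap is called only where it is larger than 1.0 kcal/mol; a barrier means, for both members, the height above the reactant at its lowest located minimum.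

In the gas phase, the isopropyl member has a barrier of 17.2 kcal/mol and the 3-pyridyl member one of 16.0 kcal/mol, a gap of 1.2 kcal/mol with the 3-pyridyl member as the lower.

The barriers in a conductor-like polarizable continuum model of acetonitrile are 16.6 kcal/mol for the isopropyl member and 16.1 kcal/mol for the 3-pyridyl member; with 0.5 kcal/mol between the two, the barriers are too close to call.

Between the gas phase and the conductor-like model of acetonitrile the two barriers move by -0.6 kcal/mol (the isopropyl member) and +0.1 kcal/mol (the 3-pyridyl member); taken as the 3-pyridyl member's barrier less the isopropyl member's, the gap is -1.2 kcal/mol in the gas phase and -0.5 kcal/mol in the conductor-like model of acetonitrile, a move of 0.7 kcal/mol.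

With 86 pairs of 59 reactions of this class counted, barriers move by 0.5 kcal/mol in the median, gaps by 0.4 kcal/mol, each taken without its sign; in eight of ten pairs the gap moves by 0.7 kcal/mol at most; where the gap is called in the gas phase, in 41 pairs, the order holds in the conductor-like model of acetonitrile in 29, turns in none and is too close to call in 12; the count takes in this pair too.

Turning to a further pair of the class, the gap in the gas phase stands for the gap in the conductor-like model of acetonitrile, give or take 0.7 kcal/mol in eight cases of ten; a barrier by itself moves by 0.5 kcal/mol in the median, more than a gap (0.4 kcal/mol) but less than twice as far; none of these numbers says how accurate the continuum model is.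

For this pair the gap's move is 0.7 kcal/mol: within the 0.7 kcal/mol that covers eight cases of ten; and the order that is called in the gas phase cannot be called in the conductor-like model of acetonitrile.

How often such an estimate holds was counted on some computed cases of the class; for further cases it may hold less often.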